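Question: what do the two molecules of this step become, bond by bond, and what does the calculation make of the step?

In `O=c1o[c:7](-c2ccccc2)[cH:3][cH:1][cH:9]1` C7 carries the phenyl group and the ring oxygen, C9 carries one hydrogen and stands next to the ring carbonyl carbon, and C3 and C1 lie between C7 and C9; in `CC(=O)[C:4]#[CH:6]` C4 carries the acetyl group and C6 carries one hydrogen. The product side is `CC(=O)[C:4]1=[CH:6][C@@H:9]2C(=O)O[C@@:7]1(c1ccccc1)[CH:3]=[CH:1]2`. As drawn, from left to right, this step is a Diels-Alder reaction of a 2-pyrone with an alkyne.

Two bonds are new on the product side: C9-C6 forms, and C7-C4 forms. No bond is gone. In the ring of the pyrone, drawn with alternating bonds, C3-C7 drops to a single bond and C9-C1 drops to a single bond, while C1-C3 rises to a double bond. In the alkyne part, C6-C4 drops from a triple to a double bond.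

In the product C7 carries four groups: the phenyl group, the ring oxygen, C3 and C4. C9 carries its hydrogen, the carbonyl carbon, C1 and C6. C4 bears the acetyl group and C6 bears its hydrogen. C7 and C9 are the bridgeheads of the product, linked by three bridges of two atoms each: C4 with C6, C3 with C1, and the ring oxygen with the carbonyl carbon. Both bridgeheads are stereocentres as drawn.

The geometries come from B3LYP-D3(BJ)/def2-SVP and stay the same at both levels; the comparison is of electronic energies in the gas phase; by reaction energy is meant the difference between the separate, relaxed molecules of the two sides. At M06-2X/def2-TZVP this step's reaction energy is -32.2 kcal/mol; at ωB97M-V/def2-TZVP it is -37.6 kcal/mol: the reaction energy shifts by -5.4 kcal/mol. For this class (389 counted steps), the median shift is -4.9 kcal/mol, with eight of ten between -5.9 kcal/mol and -4.3 kcal/mol; among those counted, this step lies inside that span. Given a further step of the class, the class's rule gives its reaction energy at ωB97M-V/def2-TZVP as the one at M06-2X/def2-TZVP less 4.9 kcal/mol, allowing 1.0 kcal/mol (how far the span above reaches from its median); such a margin covers the move from one level to the other and says nothing of the error left at the second. Applied to this step, the rule turns -32.2 kcal/mol into -37.1 kcal/mol (less 4.9 kcal/mol); the calculation at ωB97M-V/def2-TZVP has -37.6 kcal/mol; 0.5 kcal/mol apart, inside the margin.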